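`CC(C)[N+:6]([BH-:8](C)C)=[CH2:1]>>CC(C)[N:6]([B:8](C)C)[CH3:1]`

`C[BH-:8](C)[N+:6](c1cccc(Cl)c1)=[CH2:1]>>C[B:8](C)[N:6](c1cccc(Cl)c1)[CH3:1]`

Read from left to right, both reactions drawn here are of one class: each is a hydride shift from boron to carbon in the Lewis adduct of a borane and an imine.

The single change between the two structures is the group on N6: an isopropyl group, bound through its central carbon, in the isopropyl member, and a 3-chlorophenyl group, bound through a ring carbon, in the 3-chlorophenyl member. In that ring the chlorine stands meta to the carbon attached to N6. The rest of the drawing is common to both reactants. N6 carries a formal positive charge and a double bond to the methylene carbon C1. Its single bond leads to B8, which carries a formal negative charge, two methyl groups and the hydrogen H8. In both reactions the H8-C1 bond forms, the B8-H8 bond breaks, and C1-N6 drops to a single bond. The varied group stands directly on N6, an atom of the bond C1-N6 and the neighbour of both C1 and B8. Each product is a neutral aminoborane with no formal charges: N6 holds the varied group, a methyl group made up of C1 with the former H8 among its three hydrogens, and B8, which keeps its two methyl groups.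

A barrier means, for both members, the height above the reactant at its lowest located minimum; both kinds of energy rest on the geometries computed at B3LYP-D3(BJ)/def2-SVP, and the harmonic frequencies are computed there too; the numbers compared are barriers at B3LYP-D3(BJ)/def2-SVP in the gas phase; which barrier is the lower is said only for gaps over 1.0 kcal/mol; the zero-point-corrected energy is the electronic energy plus the zero-point energy of the harmonic vibrations.

In electronic energy the calculation gives 29.2 kcal/mol for the isopropyl member and 24.6 kcal/mol for the 3-chlorophenyl member; the 3-chlorophenyl member's is the lower by 4.6 kcal/mol.

The barriers in the zero-point-corrected energy are 27.8 kcal/mol for the isopropyl member and 22.9 kcal/mol for the 3-chlorophenyl member; the 3-chlorophenyl member's is the lower by 4.9 kcal/mol.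

The change from electronic energy to the zero-point-corrected energy moves the isopropyl member's barrier by -1.4 kcal/mol and the 3-chlorophenyl member's by -1.7 kcal/mol; with its sign, as the 3-chlorophenyl member's barrier less the isopropyl member's, the gap reads -4.6 kcal/mol and then -4.9 kcal/mol: a move of 0.3 kcal/mol.

Taking the counted pairs of the class together, 115 pairs of 80 reactions, barriers move by 1.3 kcal/mol in the median, gaps by 0.3 kcal/mol, each taken without its sign; in eight of ten pairs the gap moves by 0.4 kcal/mol at most; of the 75 pairs whose gap is called in electronic energy, the order is kept in the zero-point-corrected energy by 72, turned round by none and too close to call for 3; this pair is one of those counted.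

As for a further pair of this class, the gap in electronic energy stands for the gap in the zero-point-corrected energy, give or take 0.4 kcal/mol in eight cases of ten; the barriers themselves move at least twice as far: 1.3 kcal/mol in the median against 0.3 kcal/mol; what is counted is how the change of the kind of energy carries through a pair, not the error of the harmonic treatment.

Worked on this pair: a move of 0.3 kcal/mol, within the 0.4 kcal/mol that eight of ten keep; the pair's order holds: the 3-chlorophenyl member has the lower barrier in electronic energy and in the zero-point-corrected energy.

How often such an estimate holds was counted on some computed cases of the class; for further cases it may hold less often.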